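A: Here are the structures: `CC(=O)c1ccc([S@@:7](=O)[O:1][CH2:9][CH:4]=[CH2:8])cc1>>CC(=O)c1ccc([S@:7](=O)([CH2:8][CH:4]=[CH2:9])=[O:1])cc1`. The forecaster thought at once that no charges would need to separate on the way across.

B: Which bonds change, as drawn?

A: C8-S7 forms and C9-O1 breaks. C4-C9 rises to a double bond, C8-C4 drops to a single bond, and O1-S7 rises to a double bond. S7 also carries the aryl ring, and an acetyl group stands para to S7 on that ring.

A: The step drawn here, read from left to right, is a [2,3] rearrangement of an allyl sulfinate to an allyl sulfone.

B: What did the forecaster picture for the transition state?

A: The forecaster pictured a compact ring of five atoms. The lone pair on S7 should attack C8 as O1 turns into the second sulfonyl oxygen.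

B: And its position along the path?

A: The forecaster reasoned that the sulfone should be far more stable, with its two strong sulfur-oxygen bonds and its sulfur-carbon bond. That pull should shift the transition state toward the reactant side. The forecaster argued that the ring of five atoms would force both partial bonds to be stretched at once. It concluded that the transition state would be central.

B: How high a barrier?

A: The forecaster assumed that the acetyl group would draw electrons from sulfur and make its lone pair a poorer nucleophile. That should raise the barrier slightly. The forecaster reasoned that the effect would stay small with the aryl ring outside the reacting ring. It then guessed a single figure for the barrier.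

B: And the lengths?

A: The forecaster reasoned that a large sulfur atom and a partly made bond would mean a long C8-S7. It expected C9-O1 to be stretched well beyond its normal length.

B: Now the calculation. Start with the bond being made.

A: The computed structures give a C8-S7 distance of 1.84 Å at the product end of the path and a C8-S7 distance of 2.52 Å at the transition state. The forecast of 2.45 Å for C8-S7 was 0.07 Å too short, which counts as a hit.

B: The bond being broken?

A: The optimised structures have a C9-O1 distance of 1.44 Å at the reactant end of the path and a C9-O1 distance of 2.05 Å at the transition state. The forecast of 2.05 Å for C9-O1 was exactly right, which counts as a hit.

B: What motion carries the molecule over the saddle point?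

A: The transition state carries a single imaginary frequency of 329i cm-1. Of the stretching of the two forming and breaking bonds in the imaginary mode, C9-O1 makes up 83%.

B: And the bonding itself?

A: The bond orders are of Wiberg's kind, in the IAO basis and the charges are IAO charges, at B3LYP-D3(BJ)/def2-SVP. The calculation finds a C8-S7 bond order of 0.23 at the transition state and a C9-O1 bond order of 0.37. Around the ring stand a C4-C9 bond order of 1.42, a C8-C4 bond order of 1.51 and an O1-S7 bond order of 1.01.

B: Do the charges shift on the sulfur and oxygen pair?

A: The computed charges include -0.57 e on O1 at the reactant end of the path and -0.74 e on O1 at the transition state. Beside them stand 1.24 e on S7 at the reactant end of the path and 1.45 e on S7 at the transition state.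

B: How far have the two main bonds come?

A: C8-S7 has covered 31% of the way to its product bond order, and C9-O1 has covered 61% of the way to its product bond order. The two forming and breaking bonds have made 46% of their change in bond order on average. The blind forecast that the transition state would be central holds: the transition state is central.

B: Which of the two runs on, and is there any pause on the way?

A: At the transition state, C9-O1 is further along than C8-S7. The path has a single stage.

B: Then the energies.

A: Barriers are counted from the minimum at the reactant end of the path; unless something else is named they are given in electronic energy, in the gas phase, at ωB97M-V/def2-TZVP//B3LYP-D3(BJ)/def2-SVP. The step comes with a reaction energy of -11.8 kcal/mol in electronic energy between the minima at the two ends of the path at ωB97M-V/def2-TZVP//B3LYP-D3(BJ)/def2-SVP in the gas phase.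

B: Does a surrounding medium touch the barrier?

A: Going from the gas phase to a conductor-like polarizable continuum model of acetonitrile at B3LYP-D3(BJ)/def2-SVP, in electronic energy, lowers the barrier, counted from the reactant at its lowest located minimum, by 2.3 kcal/mol.

B: And the height itself?

A: In the calculation, the barrier in electronic energy above the minimum at the reactant end of the path in the gas phase, always with the saddle point and the minima on both sides as optimised at B3LYP-D3(BJ)/def2-SVP, comes to 33.3 kcal/mol at B3LYP-D3(BJ)/def2-SVP, 31.6 kcal/mol at B3LYP-D3(BJ)/6-31G(d), 27.4 kcal/mol at B3LYP-D3(BJ)/def2-TZVP, 39.5 kcal/mol at ωB97X-D/def2-SVP and 34.7 kcal/mol at ωB97M-V/def2-TZVP. The blind forecast of 27.0 kcal/mol for the barrier in electronic energy above the minimum at the reactant end of the path at ωB97M-V/def2-TZVP//B3LYP-D3(BJ)/def2-SVP in the gas phase was 7.7 kcal/mol too low.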